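`COC[C@:2]1(C)[CH2:6][C:8](=O)[O:1]1`

The reaction as drawn has a methyl group and a methoxymethyl group on C2, two hydrogens on C6, and a carbonyl oxygen on C8: `COC[C@:2]1(C)[CH2:6][C:8](=O)[O:1]1>>COC[C:2](C)=[CH2:6].O=[C:8]=[O:1]`. As drawn, from left to right, this step is a loss of carbon dioxide from a beta-lactone ([2+2] cycloreversion to an alkene). The reactant `COC[C@:2]1(C)[CH2:6][C:8](=O)[O:1]1` has a four-membered ring of C2, C6, C8 and O1. C2 is a stereocentre as drawn, bonded to four different groups. Two molecules stand on the product side. The first, `[CH2:6]=[C:2](C)COC`, is an alkene with C6 as its terminal methylene carbon. The second, `O=[C:8]=[O:1]`, is carbon dioxide, built from C8, O1 and the carbonyl oxygen. The bonds C6-C8 and C2-O1 break. C2-C6 rises to a double bond, and O1-C8 rises to a double bond. The stereocentre at C2 is gone in the alkene. The energies are electronic, in the gas phase; by reaction energy is meant the difference between the separate, relaxed molecules of the two sides; both levels are run on one set of geometries, from B3LYP-D3(BJ)/def2-SVP. From B3LYP-D3(BJ)/def2-SVP to B3LYP-D3(BJ)/def2-TZVP this step's reaction energy goes from -5.0 kcal/mol to -11.3 kcal/mol; the shift is -6.3 kcal/mol. Among the 172 steps counted for this class, shifts run from -6.7 kcal/mol to -5.1 kcal/mol in eight cases of ten, with a median of -6.0 kcal/mol; this step, one of those counted, lies inside that span. For a further step in this class, take 6.0 kcal/mol off its reaction energy at B3LYP-D3(BJ)/def2-SVP to estimate the one at B3LYP-D3(BJ)/def2-TZVP, give or take 0.9 kcal/mol (how far the span above reaches from its median); that margin is on the change of level alone. Worked on this step, -5.0 kcal/mol less 6.0 kcal/mol makes -11.0 kcal/mol, against -11.3 kcal/mol at B3LYP-D3(BJ)/def2-TZVP, a gap of 0.3 kcal/mol, inside the margin.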